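The forecaster's first thought on seeing the structures was that one open chain should carry both reacting units. The step as drawn is `C/[C:1]([CH:6]=[CH2:3])=[CH:7]\COC/[CH:9]=[CH:2]/F>>C[C:1]1=[CH:6][CH2:3][C@H:2](F)[C@H:9]2COC[C@H:7]12`. The step drawn here, read from left to right, is an intramolecular Diels-Alder reaction. The diene is the four-carbon run C3, C6, C1 and C7, with a methyl group on C1 and a methylene end at C3. The dienophile is the alkene of C9 and C2, with a fluorine on C2. A three-atom link ties C7 to C9: a methylene group, the ether oxygen and a second methylene group. Two bonds form, C3-C2 and C7-C9. C6-C1 rises to a double bond, while C3-C6, C1-C7 and C2-C9 each drop to a single bond. The product holds a six-membered carbon ring fused to a five-membered ring that contains the ether oxygen. The ring fusion at the saddle point of this path is trans.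

The forecaster judged the fluorine a weak activator at best. The forecaster reasoned that the methyl group on an internal diene carbon would not supply a strong donor-acceptor pairing either. The link should hold the reacting ends near each other and should spare the entropic cost of an intermolecular version. The forecaster argued that the short link would also tax the trans-fused geometry, since it must span the new ring. A barrier somewhat above that of an activated intermolecular cycloaddition was therefore expected. For the geometry, the forecaster expected C7-C9 to be the shorter of the two new bonds, pinched by the short link. The forecaster expected C3-C2 to stay longer, in the mistaken belief that the polar carbon-fluorine bond and the fluorine lone pairs should slightly resist pyramidalization, which fluorine in fact favours. The forecaster concluded that the transition state should be central when averaged over both bonds.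

For the energies of this step, unless something else is named, barriers are counted from the minimum at the reactant end of the path and given in free energy (low modes after Grimme, 1 M), in the gas phase, at ωB97M-V/def2-TZVP//B3LYP-D3(BJ)/def2-SVP. The calculation gives a barrier of 29.7 kcal/mol above the minimum at the reactant end of the path, in free energy (low modes after Grimme, 1 M) at ωB97M-V/def2-TZVP//B3LYP-D3(BJ)/def2-SVP in the gas phase. The blind forecast of 28.0 kcal/mol for the barrier in free energy (low modes after Grimme, 1 M) above the minimum at the reactant end of the path at ωB97M-V/def2-TZVP//B3LYP-D3(BJ)/def2-SVP in the gas phase proved 1.7 kcal/mol too low, which counts as a hit. The whole step comes with a reaction energy of -36.7 kcal/mol between the minima at the two ends of the path, in free energy (low modes after Grimme, 1 M) at ωB97M-V/def2-TZVP//B3LYP-D3(BJ)/def2-SVP in the gas phase.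

The geometry of the saddle point comes next. The optimised structure has C7-C9 measuring 2.20 Å at the transition state. The forecast of 2.15 Å for C7-C9 proved 0.05 Å too short, which counts as a hit. The other new bond appears with C3-C2 measuring 2.32 Å. The forecast of 2.35 Å for C3-C2 proved 0.03 Å too long, which counts as a hit. In the finished rings the calculation has C3-C2 measuring 1.53 Å at the product end of the path and C7-C9 measuring 1.53 Å.

The electrons can be followed as well, and the charges are IAO charges and the bond orders are of Wiberg's kind, in the IAO basis, at B3LYP-D3(BJ)/def2-SVP. On the atom C7 the path has C7 with a charge of -0.17 e at the reactant end of the path and C7 with a charge of -0.12 e at the transition state. Its new partner C9 has C9 with a charge of -0.21 e at the reactant end of the path and C9 with a charge of -0.19 e at the transition state. Among the two new bonds, the bond order of C3-C2 at the transition state, 0.32, and that of C7-C9, 0.33, are about the same. The diene carbons carry a C6-C1 bond order of 1.33 at the transition state, a C3-C6 bond order of 1.56 and a C1-C7 bond order of 1.46. The dienophile keeps a C2-C9 bond order of 1.50. Along the path the bonds change in one stage, and along the path C7-C9 and C3-C2 change together. Measured against the whole change, C3-C2 stands at 32% of its change in bond order at the transition state, and C7-C9 stands at 34% of its change in bond order. C7-C9 and C3-C2 are about equally far along at the transition state. On average the two forming bonds stand at 33% of their change in bond order at the transition state. As to the position of the saddle point on the path, the blind forecast that the transition state would be central does not hold: the saddle point is early.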